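`CC[C:5]#[N+:8][CH2-:2].C=CC[CH:7]=[CH2:6]`

The one position that varies in this series is C7, the alkene carbon that bears a group, and six groups are tried there: allyl, methylseleno, methylcarbamoyl, acetoxy, cyclopropyl and pentafluoroethyl. The other partner is unchanged throughout: `CC[C:5]#[N+:8][CH2-:2]`, a chain of three atoms, C2, N8 and C5, with a formal negative charge on the methylene end C2, a formal positive charge on N8 and an ethyl group on C5. The allyl member may stand as the drawn example: `CC[C:5]#[N+:8][CH2-:2].C=CC[CH:7]=[CH2:6]>>C=CC[C@@H:7]1[CH2:2][N:8]=[C:5](CC)[CH2:6]1`. In each member, two bonds form, C5-C6 and C2-C7, where C6 is the methylene end of the alkene and C7 is its substituted carbon. C6-C7 drops to a single bond. Each product is a five-membered ring of four carbons and one nitrogen, with a double bond from the nitrogen to the carbon that bears the ethyl group.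

What differs sits directly on C7, which in the product is bonded to both C2 and C6. Sorted by the atom that ties the group to C7, four members attach through carbon. In the allyl partner `C=CCC=C`, that carbon is a methylene leading to a second carbon-carbon double bond, which remains in the product `C=CC[C@@H]1CN=C(CC)C1`. In the cyclopropyl partner `C=CC1CC1`, it belongs to a three-membered ring; in the methylcarbamoyl partner `C=CC(=O)NC`, it bears a carbonyl oxygen; and in the pentafluoroethyl partner `C=CC(F)(F)C(F)(F)F`, it bears two fluorines. The methylseleno partner `C=C[Se]C` attaches through selenium, and the acetoxy partner `C=COC(C)=O` attaches through oxygen.

Three questions are open: how high the barrier stands for each group, how far the forming bonds have come at the transition state, and which quantity at that point changes from member to member along with the barrier.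

Energies are given in electronic energy at ωB97M-V/def2-TZVP//B3LYP-D3(BJ)/def2-SVP in the gas phase and a barrier is counted from the separated molecules, unless something else is named. Set side by side, the barrier in electronic energy above the separated molecules at ωB97M-V/def2-TZVP//B3LYP-D3(BJ)/def2-SVP in the gas phase for the allyl member, 6.6 kcal/mol, is higher than that for the methylseleno member, 4.6 kcal/mol. The next pair places the oxygen-bound group beside the cyclopropyl group: the barrier in electronic energy above the separated molecules at ωB97M-V/def2-TZVP//B3LYP-D3(BJ)/def2-SVP in the gas phase for the acetoxy member, 5.9 kcal/mol, is lower than that for the cyclopropyl member, 7.4 kcal/mol. The two remaining members, both attached through carbon, come in one clause: the lowest barriers in electronic energy above the separated molecules at ωB97M-V/def2-TZVP//B3LYP-D3(BJ)/def2-SVP in the gas phase in the series are about the same: -0.7 kcal/mol for the pentafluoroethyl member and -0.5 kcal/mol for the methylcarbamoyl member. Across the six groups, the calculation gives a range of 8.1 kcal/mol between the lowest and the highest value of the barrier in electronic energy above the separated molecules at ωB97M-V/def2-TZVP//B3LYP-D3(BJ)/def2-SVP in the gas phase in the series.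

Charges are IAO charges and bond orders are Wiberg bond orders in the IAO basis, at B3LYP-D3(BJ)/def2-SVP. How far have C5-C6 and C2-C7 come at the saddle point? The transition state is early in all six members. On average the two forming bonds stand at 24% of their change in bond order at the transition state of the allyl member, and C5-C6 and C2-C7 are about equally far along at the transition state of the allyl member. Two further members can stand beside it: on average the two forming bonds stand at 19% of their change in bond order at the transition state of the methylcarbamoyl member, and on average the two forming bonds stand at 18% of their change in bond order at the transition state of the pentafluoroethyl member. How evenly do the two bonds change across the series? In rising order of the synchronicity at the transition state: the methylcarbamoyl member, 0.77; the pentafluoroethyl member, 0.86, and the methylseleno member, 0.91, about the same; the acetoxy member, 0.97, and the cyclopropyl member, 0.97, and the allyl member, 0.98, about the same.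

The geometry comes next, and within one member the two forming distances can be read against each other. C2-C7 at the transition state of the acetoxy member, 2.50 Å, is longer than C5-C6, 2.40 Å, and C5-C6 at the transition state of the methylcarbamoyl member, 2.34 Å, is shorter than C2-C7, 2.76 Å. How long is C2-C7 from member to member? In rising order of the length of C2-C7 at the transition state: the acetoxy member, 2.50 Å, and the allyl member, 2.52 Å, and the cyclopropyl member, 2.53 Å, about the same; the methylseleno member, 2.62 Å; the pentafluoroethyl member, 2.66 Å; the methylcarbamoyl member, 2.76 Å. Does this distance go along with the barrier?

Among the six members, in every pair that differs in both, the lower barrier in electronic energy above the separated molecules at ωB97M-V/def2-TZVP//B3LYP-D3(BJ)/def2-SVP in the gas phase goes with the longer C2-C7 distance at the transition state; in one further pair the barrier differs though that distance does not.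

Next comes the charge on C7, the atom that bears the varied group. In rising order of the charge on C7 at the transition state: the methylseleno member, -0.32 e; the methylcarbamoyl member, -0.25 e, and the pentafluoroethyl member, -0.24 e, about the same; the allyl member, -0.16 e, and the cyclopropyl member, -0.16 e, about the same; the acetoxy member, 0.00 e. Does this charge go along with the barrier?

Among the six members, in nine of the twelve pairs that differ in both, the lower barrier in electronic energy above the separated molecules at ωB97M-V/def2-TZVP//B3LYP-D3(BJ)/def2-SVP in the gas phase goes with the more negative charge on C7 at the transition state, in the other three with the more positive.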